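How far along its path does the saddle point of the step `COC(=O)[C:6](C#N)=[N+:4]=[N-:8].N#C[C:1]#[C:2]C#N>>COC(=O)[C@:6]1(C#N)[N:4]=[N:8][C:2](C#N)=[C:1]1C#N` lie, and where does that place it among the steps of its class?

Two bonds have to be made, C6-C1 and N8-C2, and two multiple bonds have to be reduced by one order, C6-N4 and C1-C2. The step drawn here, read from left to right, is a 1,3-dipolar cycloaddition of a diazo compound to an alkyne.

The diazo compound is `COC(=O)[C:6](C#N)=[N+:4]=[N-:8]`. Its carbon C6 is bonded to three neighbours as drawn: N4 of the diazo unit, the carbon of a cyano group, and the carbonyl carbon of a methyl ester group. C6 therefore carries no hydrogen, and both of its carbon substituents stand directly on the atom that has to make the bond C6-C1. The diazo unit runs from C6 through N4 to N8, with a formal positive charge on N4 and a formal negative charge on N8. N8 is the terminal atom and bears no group at all.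

The alkyne is `N#C[C:1]#[C:2]C#N`. The triple bond C1-C2 stands between two cyano groups, one on C1 and one on C2, and the molecule has no other substituent and no hydrogen. The two alkyne carbons therefore bear the same group, directly attached.

The product is `COC(=O)[C@:6]1(C#N)[N:4]=[N:8][C:2](C#N)=[C:1]1C#N`. Here C6, C1, C2, N8 and N4 make up a ring of five atoms. C6-C1 is a new bond, and N8-C2 is the new bond that closes the ring. C6-N4 drops to a single bond. C1-C2 stands as a double bond in the ring, where the alkyne had a triple bond. N4-N8 is drawn as a double bond on both sides of the arrow, and the formal charges of the diazo unit are gone from the product. C6 still carries its cyano group and its ester group, so it now has four different neighbours and is drawn with a defined configuration. C1 and C2 each keep their cyano group, and N4 and N8 bear no substituent. The ring of the product thus carries three cyano groups and one ester group.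

At the saddle point the reacting atoms C6, N4, N8, C2 and C1 form a ring of five atoms.

Energies are electronic, at B3LYP-D3(BJ)/def2-SVP in the gas phase, counted from the complex of the two partners; how far a bond has come means the share made of its change in Wiberg bond order between the path's two ends. 22.9 kcal/mol is the barrier, -23.7 kcal/mol the reaction energy. The saddle point has C6-C1 at 2.19 Å (bond order 0.32) and N8-C2 at 2.19 Å (bond order 0.30). 31%: so far, on the mean, the two forming bonds have come at the saddle point; over 233 steps of the class, computed alike, the median is 27%, and the middle eight tenths run from 23% to 30%: this step lies at the upper edge of that span, within a point of its end. These steps split at their median reaction energy, -44.0 kcal/mol: the more downhill half has its saddle points at a median of 25%, the other half at 28%: in this class the bonds have come less far at the saddle points of the more downhill steps; this step is of the less downhill half. Three classes computed alike, in the order of their median reaction energies, each with that median and with the median of how far the bonds have come at its saddle points: this step's class, 233 steps: -44.0 kcal/mol, 27%; a transfer of two hydrogens from an amine borane to a carbonyl group, 97 steps: -15.3 kcal/mol, 38%; a Cope rearrangement, 509 steps: -2.0 kcal/mol, 49%. Within 4 points of the median of this step's class: there lie eight of ten or more of its steps, and so much a next step of the class has to allow for; less far the more downhill that next step is. On the same geometries the more reliable ωB97M-V/def2-TZVP puts this step's reaction energy about 7 kcal/mol lower than B3LYP-D3(BJ)/def2-SVP does, which would make it about -31 kcal/mol. At ωB97M-V/def2-TZVP the median reaction energy for this step's class would be about -49 kcal/mol in place of -44.0 kcal/mol.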